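Consider the step `[CH2:9]1[N:4]=[CH:1][N+:3]([CH2-:5])=[CH:10]1>>[CH3:5][n:3]1[cH:1][n:4][cH:9][cH:10]1`, in which one hydrogen changes its carbon within a single molecule. How high is the barrier, and how long are the breaking bond C9-H9 and the forming bond C5-H9 at the transition state? On the convention wanted: energies are given in electronic energy with zero-point energy at B97-D3/def2-mSVP in the gas phase, unless something else is named, and a barrier is counted from the reactant as the data set optimised it. Bond orders, charges and any energy named at B3LYP-D3(BJ)/def2-SVP are ours, on the geometries of the data set of Grambow, Pattanaik and Green; the energies at B97-D3/def2-mSVP are that set's own; it checked that the motion of the imaginary mode fits the bonds that change, and it reports no path followed down from the saddle point. The data set lists this step in the opposite direction: the side told here as the reactant is the one that it lists as the product, and the barrier told here is counted from the data set's own energies of the saddle point and of that side.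

What does the reactant look like? In `[CH2-:5][N+:3]1=[CH:10][CH2:9][N:4]=[CH:1]1` a five-membered ring holds two nitrogens and three carbons. N3 carries a formal positive charge and, outside the ring, the methylene carbon C5 with a formal negative charge. C9 is the one saturated ring carbon; it bears H9 and sits between N4 and C10.

What does the product look like? In `[CH3:5][n:3]1[cH:10][cH:9][n:4][cH:1]1` the ring atoms are the same five, but C5 is now a methyl group on N3, and C9 keeps one hydrogen. The formal charges are gone.

Which bonds must change? Setting the two drawings side by side, C9-H9 breaks and C5-H9 forms. Nothing else is made or cut; the remaining changes lie in the bond orders of the ring and of the bond from N3 to C5.

Which atoms make up the reacting ring at the saddle point? H9 sits between C9 and C5, and these two carbons are joined through C10 and N3. The count is H9, C9, C10, N3 and C5, so the reacting atoms form a ring of five.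

Where does the hydrogen sit between its two carbons? For reference, the calculation gives C9-H9 at 1.11 Å in the reactant as the data set optimised it, and C5-H9 at 1.10 Å in the product as the data set optimised it. The saddle point shows 1.41 Å for C9-H9 and 1.81 Å for C5-H9 at the transition state. The motion there has a single imaginary frequency of 1241i cm-1.

How far has each bond changed in terms of bond order? A word on the measure: the bond orders are of Wiberg's kind, in the IAO basis and the charges are IAO charges, at B3LYP-D3(BJ)/def2-SVP on the data set's geometries. The calculation gives a bond order of 0.52 for C9-H9 at the transition state and a bond order of 0.42 for C5-H9. As shares of the whole change: C9-H9 stands at 43% of its change in bond order, and C5-H9 stands at 42% of its change in bond order.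

What kind of transition state is this? By the calculation, this is a central transition state.

What happens to the carbon that is drawn as an anion? The calculation puts -0.40 e on C5 in the reactant as the data set optimised it. At the saddle point it puts -0.31 e on C5 at the transition state.

How high is the barrier? The calculation gives a 52.8 kcal/mol barrier in electronic energy with zero-point energy at B97-D3/def2-mSVP in the gas phase (above the reactant as the data set optimised it).

Where does the product lie in energy? The calculation gives a reaction energy of -47.9 kcal/mol in electronic energy with zero-point energy at B97-D3/def2-mSVP in the gas phase (between the two sides as the data set optimised them).

What does the way back cost? The calculation gives a reverse barrier in electronic energy with zero-point energy at B97-D3/def2-mSVP in the gas phase (above the product as the data set optimised it) that comes to 100.7 kcal/mol.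

The answer: a barrier of 52.8 kcal/mol in electronic energy with zero-point energy at B97-D3/def2-mSVP in the gas phase (above the reactant as the data set optimised it); C9-H9 at 1.41 Å and C5-H9 at 1.81 Å at the transition state.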